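I start with what the forecaster had. It saw the structures, the bonds that change, the level and the medium. It saw no number of the calculation. So I begin where it began, with the drawing.

The reaction as drawn: `[H]/N=[C:8](/C)[CH:5]=C.CC[OH:3]>>[H]/N=[C:8](/C)[O:3]CC.C=[CH2:5]`.

Partner A is `CC[OH:3]`, which bears O3 and H3, and partner B is `[H]/N=[C:8](/C)[CH:5]=C`, which bears C5 and C8.

I read the atoms. C8 carries the imine nitrogen, a methyl group and C5. C5 is the inner carbon of the vinyl group. O3 is the hydroxyl oxygen, and H3 is bonded to it. Two bonds form: O3-C8 and H3-C5. Two bonds break: O3-H3 and C8-C5. The reacting atoms O3, H3, C5 and C8 form a ring of four atoms at the transition state.

Now the forecaster's reasoning, step by step. The forecaster pictured ethanol adding across C8-C5. The forecaster reasoned that H3 would be forced into a bent arrangement between O3 and C5. It judged the alcohol a weak nucleophile and a weak acid. It thought that giving H3 to carbon would be costly. It reasoned that the nitrogen lone pair should help somewhat as C8 turned tetrahedral. The forecaster inferred the height of the barrier from those costs.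

Then the lengths. The forecaster thought that attack at the trigonal C8 would be the organising event. It expected O3-C8 to be well developed and still long at the saddle point. It expected O3-H3 to be stretched only moderately. It concluded that making and breaking would both be partly developed, and that the transition state would lie central on the path.

Now the calculation. The barrier comes up for me at once. Energies need a convention: energies are given in electronic energy at ωB97M-V/def2-TZVP//B3LYP-D3(BJ)/def2-SVP in the gas phase, unless something else is named, and a barrier is counted from the complex of the two partners.

The barrier in electronic energy above the complex of the two partners in the gas phase, always with the saddle point and the minima on both sides as optimised at B3LYP-D3(BJ)/def2-SVP, comes to 77.3 kcal/mol at B3LYP-D3(BJ)/def2-SVP, 83.7 kcal/mol at M06-2X/def2-TZVP and 83.4 kcal/mol at ωB97M-V/def2-TZVP.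

The blind forecast of 52.0 kcal/mol for the barrier in electronic energy above the complex of the two partners at ωB97M-V/def2-TZVP//B3LYP-D3(BJ)/def2-SVP in the gas phase lies 31.4 kcal/mol under the calculated value.

Next I look at the two ends of the path. The calculation has a reaction energy of -2.1 kcal/mol in electronic energy between the minima at the two ends of the path at ωB97M-V/def2-TZVP//B3LYP-D3(BJ)/def2-SVP in the gas phase.

Where does the cost of the climb sit? I pull the saddle point apart into its two partners. The electronic distortion energy of partner B at B3LYP-D3(BJ)/def2-SVP in the gas phase, 61.2 kcal/mol, is larger than that of partner A, 30.2 kcal/mol. Next comes an electronic interaction energy of -19.8 kcal/mol between the two distorted partners at the transition state at B3LYP-D3(BJ)/def2-SVP in the gas phase.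

I move to the saddle point itself. It has a single imaginary frequency of 1553i cm-1. Along the path the bonds change in one stage. I check what moves in that mode. H3-C5 makes up 50% of the stretching of the four forming and breaking bonds in the imaginary mode, and O3-H3 makes up 49% of the stretching of the four forming and breaking bonds in the imaginary mode. O3-C8 makes up 0% of the stretching of the four forming and breaking bonds in the imaginary mode, and C8-C5 makes up 1% of the stretching of the four forming and breaking bonds in the imaginary mode.

Now the lengths, one bond at a time. I take the new bond to oxygen. The optimised structures have an O3-C8 distance of 1.36 Å at the product end of the path and an O3-C8 distance of 1.89 Å at the transition state.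

The forecast of 1.85 Å for O3-C8 is 0.04 Å shorter than the calculated value and counts as a hit.

I go on to the bond that holds the hydrogen on oxygen. The path has an O3-H3 distance of 0.97 Å at the reactant end of the path and an O3-H3 distance of 1.26 Å at the transition state.

The forecast of 1.25 Å for O3-H3 is 0.01 Å shorter than the calculated value and counts as a hit.

Two bonds of the ring remain. The saddle point has an H3-C5 distance of 1.33 Å and a C8-C5 distance of 2.07 Å.

Charge and bonding come next. For these, by bond order is meant the Wiberg bond order in the IAO basis, by charge the IAO charge, at B3LYP-D3(BJ)/def2-SVP.

I count the charge on each partner. Partner A has taken up 0.05 e of charge at the transition state, and partner B has given up 0.05 e of charge at the transition state. I compare the two carbons with their starting values. The path shows 0.18 e on C8 at the reactant end of the path and 0.33 e on C8 at the transition state. For the other carbon it shows -0.16 e on C5 at the reactant end of the path and -0.33 e on C5 at the transition state.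

Bond orders are my last measure. The bond order of H3-C5 at the transition state, 0.44, and that of O3-C8, 0.41, are about the same. The bond order of O3-H3 at the transition state, 0.36, and that of C8-C5, 0.35, are about the same.

I scale each bond by its whole change. H3-C5 has made 45% of its change in bond order at the transition state, and O3-C8 has made 38% of its change in bond order. O3-H3 has made 58% of its change in bond order, and C8-C5 has made 66% of its change in bond order. At the transition state, H3-C5 is less advanced than C8-C5, and at the transition state, O3-C8 is less advanced than C8-C5. On average the four forming and breaking bonds stand at 52% of their change in bond order at the transition state.

The blind forecast that the transition state would be central holds: this is a central transition state.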